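Start with the groups on the reacting atoms in this drawing: `C[C:1](=[O:8])[N-:2][N+:3]#[C:5]c1cccc(C#N)c1>>C[c:1]1[o:8][c:5](-c2cccc(C#N)c2)[n:3][n:2]1`. The step drawn here, read from left to right, is a ring closure of an N-acyl nitrile imine to a 1,3,4-oxadiazole. On the left stands one open-chain molecule. A methyl group sits on C1, the carbon of a carbonyl whose oxygen is O8. At the other end of the chain an aryl ring sits on C5, and that ring carries a cyano group meta to the point of attachment. Between these two carbons lie N2 and N3, bonded to each other, with a formal negative charge on N2 and a formal positive charge on N3; on the right both charges are gone. On the right stands one molecule as well, a five-membered ring holding one oxygen, two nitrogens and two carbons. The one new bond is C5-O8, and it closes the ring. The drawing marks no bond as broken: every pair of atoms bonded on the left is still bonded on the right. What changes besides is the type of bond, reading the ring with two carbon-nitrogen double bonds. C1-O8 drops to a single bond. N2-C1 rises to a double bond. C5-N3 is triple on the left and double on the right. Geometries, harmonic frequencies and energies are all computed at B3LYP-D3(BJ)/def2-SVP in the gas phase; the two reaction energies told here are taken between the reactant and the product, each at its lowest located minimum, as the product side's energy less the reactant side's; the class is one in which one molecule becomes another; each species counts as an ideal gas at 1 atm, 298.15 K. For this step the calculation gives a reaction energy of -34.7 kcal/mol in electronic energy and of -30.3 kcal/mol in free energy: its correction is +4.4 kcal/mol. Zero-point energy and thermal enthalpy give +1.0 kcal/mol of the correction, the entropy term +3.4 kcal/mol. Over 14,077 computed steps of every class in which one molecule becomes another (up to 26 non-hydrogen atoms), the median correction is 0.0 kcal/mol, four in five from -1.7 kcal/mol to +2.8 kcal/mol; without a class to go by, the estimate is the electronic reaction energy itself, give or take 2.8 kcal/mol. Set apart as this class, 134 counted steps show a median correction of +3.7 kcal/mol, with +3.3 kcal/mol to +4.4 kcal/mol for four in five; the step told here stands at the upper end of that range. The reaction energy in free energy of a further step of this class is estimated by its electronic reaction energy plus 3.7 kcal/mol, the margin being 0.7 kcal/mol (how far that range reaches from its median); both margins are on the correction between the two kinds of energy, neither on the level's own error. Here the rule by the count of molecules leaves -34.7 kcal/mol as it stands, and the calculation gives -30.3 kcal/mol: a gap of 4.4 kcal/mol, outside that rule's margin of 2.8 kcal/mol. The class's rule, worked likewise: -34.7 kcal/mol plus 3.7 kcal/mol gives -31.0 kcal/mol, 0.7 kcal/mol from the computed -30.3 kcal/mol, inside the class's margin of 0.7 kcal/mol; the nearer estimate is the class's. B3LYP-D3(BJ)/def2-SVP puts this step's electronic reaction energy too high: on the same geometries ωB97M-V/def2-TZVP gives -44.0 kcal/mol.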